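Bonds to make and break in `C[C:8](/[CH:1]=[C:5](/c1ccc(F)cc1)[CH:3]=[CH2:9])=[C:2]=O>>C[C:8]1=[CH:1][C:5](c2ccc(F)cc2)=[CH:3][CH2:9][C:2]1=O`: C2-C9 is the one to make, and none has to be broken outright. As drawn, from left to right, this step is a six-electron ring closure of a dienylketene to a cyclohexa-2,4-dienone.

Left side first, an open chain with a ketene at one end and a methylene at the other. C2 is the ketene carbon, double-bonded to its oxygen and to C8. C8 also carries a methyl group and is singly bonded to C1. C1 bears one hydrogen and is double-bonded to C5. C5 carries the para-fluorophenyl group and is singly bonded to C3. C3 bears one hydrogen and is double-bonded to C9, the methylene end.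

Right side: a six-membered carbocyclic ketone with two carbon-carbon double bonds in the ring, conjugated with each other and with the carbonyl group. The new bond C2-C9 closes that ring. Both of its ends are carbons: C2 carries the oxygen and no hydrogen, C9 carries two hydrogens and no other group. C9 is a ring methylene on the product side, and C2 is the ketone carbon. The rest of the change is a shift of double bonds along the old chain. C2-C8 drops to a single bond. C8-C1 rises to a double bond. C1-C5 drops to a single bond. C5-C3 rises to a double bond. C3-C9 drops to a single bond.

The geometries come from B3LYP-D3(BJ)/def2-SVP and stay the same at both levels; all energies are electronic energies in the gas phase; reaction energies are differences between the minima at the two ends of the path. The reaction energy of this step is -33.3 kcal/mol at B3LYP-D3(BJ)/def2-SVP, -30.4 kcal/mol at B3LYP-D3(BJ)/def2-TZVP; the shift is +2.9 kcal/mol. Within the class, over 67 counted steps, the median shift is +2.7 kcal/mol and eight of ten fall between +2.2 kcal/mol and +3.1 kcal/mol; this step, one of those counted, lies inside that span. For a further step in this class, the class's rule gives that step's reaction energy at B3LYP-D3(BJ)/def2-TZVP as the one at B3LYP-D3(BJ)/def2-SVP plus 2.7 kcal/mol, give or take 0.5 kcal/mol, as far as that span reaches from the median; the margin is on the shift between the two levels alone, not on how accurate either level is. Worked on this step, -33.3 kcal/mol plus 2.7 kcal/mol makes -30.6 kcal/mol; the calculation at B3LYP-D3(BJ)/def2-TZVP has -30.4 kcal/mol, 0.2 kcal/mol away, inside the margin.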